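Notes to self: one azide, two alkenes, one group swapped. The reaction as drawn for the methyl member is `Clc1ccc([N:5]=[N+:8]=[N-:7])cc1.C[CH:3]=[CH2:9]>>C[C@@H:3]1[N:7]=[N:8][N:5](c2ccc(Cl)cc2)[CH2:9]1`. The azide `[N-:7]=[N+:8]=[N:5]c1ccc(Cl)cc1` stays the same in both members: N5 carries the chlorophenyl ring, N8 is the middle nitrogen, and N7 is the free end. On the alkene, C9 is a bare methylene end and C3 carries the group that varies. Two bonds form, N5-C9 and N7-C3, and these close a ring of five atoms. As drawn, C9-C3 drops to a single bond and N5-N8 drops to a single bond. In the second member the methyl group on C3 gives way to an acetoxy group, in `[CH2:9]=[CH:3]OC(C)=O`. So the change sits directly on an atom that gains a bond: oxygen is now the atom bound to C3, with the ester carbonyl beyond it.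

From the structures one would expect the oxygen on C3 to donate a lone pair straight into the alkene, and to raise its filled orbital more than a methyl group should. The forecaster reasoned that the ester carbonyl would take back only part of that donation. It expected positive character to gather at C3 in the transition state, where the oxygen could stabilize it. The forecaster expected the acetoxy member to have the lower barrier, and it guessed a size for the gap.

What follows is electronic energy at ωB97M-V/def2-TZVP on geometries from B3LYP-D3(BJ)/def2-SVP in the gas phase, with each barrier counted from the separated molecules, wherever nothing else is named. For the ordering of the two barriers, the blind forecast that the acetoxy member would have the lower barrier does not hold: the barrier in electronic energy above the separated molecules at ωB97M-V/def2-TZVP//B3LYP-D3(BJ)/def2-SVP in the gas phase for the methyl member, 20.0 kcal/mol, is lower than that for the acetoxy member, 21.4 kcal/mol. For the size of the gap, the blind forecast of 2.5 kcal/mol for the gap by which the acetoxy member would lie below the other, both barriers taken in electronic energy above the separated molecules at ωB97M-V/def2-TZVP//B3LYP-D3(BJ)/def2-SVP in the gas phase, came out 3.9 kcal/mol too large. Read from one member to the other, the barrier in electronic energy above the separated molecules at ωB97M-V/def2-TZVP//B3LYP-D3(BJ)/def2-SVP in the gas phase of the acetoxy member lies 1.4 kcal/mol above that of the methyl member.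

Now the two transition states. Bond orders are Wiberg bond orders in the IAO basis and charges are IAO charges, at B3LYP-D3(BJ)/def2-SVP. How far does C3 itself register the swap? At that carbon, the charge on C3 at the transition state of the acetoxy member, 0.04 e, is more positive than that at the transition state of the methyl member, -0.12 e. And the methylene end, the other alkene carbon? At C9, the charge on C9 at the transition state of the acetoxy member, -0.27 e, is more negative than that at the transition state of the methyl member, -0.24 e. Then the two new bonds, N5-C9 and N7-C3, and the nitrogens they reach: the two members are about the same in the share of its change in bond order that N5-C9 has made, the share of its change in bond order that N7-C3 has made, the charge on N5 and the charge on N7, all at the transition state. Along the path, the transition state is early in both members. At the ring-closed end, the reaction energy in electronic energy between the separate, relaxed molecules of the two sides at ωB97M-V/def2-TZVP//B3LYP-D3(BJ)/def2-SVP in the gas phase for the methyl member, -31.7 kcal/mol, and that for the acetoxy member, -30.8 kcal/mol, are about the same. Taken at the level of the geometries, the barrier in electronic energy above the separated molecules at B3LYP-D3(BJ)/def2-SVP in the gas phase for the methyl member, 13.8 kcal/mol, is lower than that for the acetoxy member, 15.3 kcal/mol.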